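The reaction as drawn is `n1c(cccc1F)C#Cc1cnc(cc1)C(N[C@H](C)[C:3](C)([CH3:7])[O:2][C:6](=[O:4])C)=O>>C[C:6]([OH:4])=[O:2].c1(ncc(cc1)C#Cc1nc(F)ccc1)C(N[C@@H]([C:3](C)=[CH2:7])C)=O`. C3 carries four groups: the methyl carbon C7 with its hydrogen H7, a second methyl group with no label, the ester oxygen O2, and a neighbouring stereocentre. That stereocentre bears its own methyl group and the amide nitrogen. The amide carbonyl is bonded to a pyridine ring, and an alkyne links this ring to a second pyridine ring that bears fluorine. O2 is also bonded to C6, the carbonyl carbon of the acetyl group, and C6 holds the double-bonded oxygen O4 and a methyl group.

This is a loss of acetic acid from an acetate.

Which bonds have to change? O2-C3 breaks, C7-H7 breaks and O4-H7 forms: two bonds break and one forms. H7 sits on C7 in the reactant and on O4 in the products, so the oxygen that receives it is the carbonyl oxygen, and O2 is the one that parts from C3. In the drawn acetic acid C6-O4 drops to a single bond and C6-O2 turns into a double bond. In the other product C3-C7 turns into a double bond.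

How long are the two breaking bonds on the reactant side? The calculation shows O2-C3 of length 1.46 Å at the reactant end and a C7-H7 distance of 1.09 Å at the path's reactant end.

And how long are all three bonds at the saddle point? The optimised structure shows lengths of 1.32 Å for O4-H7 and 2.05 Å for O2-C3 and 1.30 Å for C7-H7 at the saddle.

What does the new bond to H7 measure in the products? The acetic acid has O4-H7 measuring 0.98 Å at the product end.

How much bonding do these three bonds carry at the saddle point? Wiberg bond orders were computed with GFN2-xTB. The computed values are O4-H7 with a bond order of 0.34 in the transition structure, O2-C3 with a bond order of 0.28 and C7-H7 with a bond order of 0.48.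

What about the three bonds between heavy atoms that are drawn with a new bond type in the products? Here the computation returns C6-O4 with a bond order of 1.42 in the transition state, C6-O2 with a bond order of 1.48 and C3-C7 with a bond order of 1.37.

With the bonds in view, the energy comes next.

The origin of the structures and energies is a neural network potential named OrbMol v2. The potential imitates ωB97M-V/def2-TZVPD. A small network taught on like steps at the potential's target DFT level adjusted the electronic energies and left the geometries unchanged. The scale is gas-phase electronic energy, from the starting minimum.

How high is the barrier to this change? The step comes with an activation barrier of 46.7 kcal/mol. The barrier rests on one starting conformer.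

What separates the two sides in energy? The calculation places the step at a reaction energy of 10.5 kcal/mol from one end of the path to the other, the products staying together as one complex. Zero-point energy is missing from the electronic energies, and a hydrogen moves in this step.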